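`C[S:8]Cc1cccc(Cl)c1.C[CH:2](C)[Br:1]`

S8 in `C[S:8]Cc1cccc(Cl)c1` is a neutral sulfur with two carbon neighbours: a methyl group and a methylene group that leads to a benzene ring, and that ring carries a chlorine meta to the methylene. C2 in `C[CH:2](C)[Br:1]` carries two methyl groups, one hydrogen and Br1. The whole step is drawn as `C[S:8]Cc1cccc(Cl)c1.C[CH:2](C)[Br:1]>>C[S@@+:8](Cc1cccc(Cl)c1)[CH:2](C)C.[Br-:1]`. On the right, S8 has three carbon neighbours and a formal positive charge, and Br1 stands alone as a bromide anion. One bond forms, S8-C2, and one bond breaks, C2-Br1. The step drawn here, read from left to right, is a bimolecular alkylation of a sulfide by an alkyl halide to a sulfonium salt.

From these structures the forecaster reasoned that S8 would attack C2 from the side opposite Br1. It argued that the two methyl groups on C2 would raise the barrier. The chlorine on the ring should make the sulfide a weaker nucleophile and should raise the barrier further. That weaker nucleophile was expected to push the transition state late. The two methyl groups should also let some positive charge develop at C2. The forecaster inferred that C2-Br1 would therefore change before S8-C2. The forecaster judged that a soft sulfur donor would keep the two bond changes coupled. It concluded that the path would run in one stage through a single transition state.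

For what follows, energies are given in electronic energy at B3LYP-D3(BJ)/ma-def2-SVP (with p functions on hydrogen) in a conductor-like polarizable continuum model of acetonitrile, unless something else is named, and a barrier is counted from the complex of the two partners; the geometries were optimised in that medium too. For the bonds, the bond orders are of Wiberg's kind, in the IAO basis and the charges are IAO charges.

The atoms to watch are S8, C2 and Br1: at 3% of the stretch of the path in which the bonds change the electronic energy at B3LYP-D3(BJ)/ma-def2-SVP (with p functions on hydrogen) in a conductor-like polarizable continuum model of acetonitrile is 5.9 kcal/mol above the complex of the two partners, with S8-C2 at 3.16 Å (bond order 0.02), C2-Br1 at 2.21 Å (0.81).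

Where does the transition state lie? The transition state comes at 48% of the stretch of the path in which the bonds change, and C2-Br1 is further along than S8-C2 at the transition state. The blind forecast that the transition state would be late does not hold: the two forming and breaking bonds have made 46% of their change in bond order at the transition state, on average: by that measure (under 40% early, over 60% late) it is central; where it lies on the way, in per cent of the stretch, is another measure.

How high does the path climb? The calculation gives a barrier of 22.1 kcal/mol in electronic energy above the complex of the two partners at ωB97M-V/def2-TZVP//B3LYP-D3(BJ)/ma-def2-SVP (with p functions on hydrogen) in a conductor-like polarizable continuum model of acetonitrile. The path's own figure is a barrier of 15.9 kcal/mol in electronic energy above the complex of the two partners at B3LYP-D3(BJ)/ma-def2-SVP (with p functions on hydrogen) in a conductor-like polarizable continuum model of acetonitrile. The blind forecast of 22.0 kcal/mol for the barrier in electronic energy above the complex of the two partners at B3LYP-D3(BJ)/ma-def2-SVP (with p functions on hydrogen) in a conductor-like polarizable continuum model of acetonitrile came out 6.1 kcal/mol too high.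

Do the two bonds change together or one after the other? C2-Br1 is half changed at 39% of the stretch of the path in which the bonds change; S8-C2 is half changed at 62% of that stretch. As for the sequence, the blind forecast that C2-Br1 would change before S8-C2 along the path has the numbers leaning in its favour: they put C2-Br1 ahead, though not by enough on every measure for a firm call.

S8-C2 and C2-Br1 return at a further point of the path: at 76% of the stretch of the path in which the bonds change the electronic energy at B3LYP-D3(BJ)/ma-def2-SVP (with p functions on hydrogen) in a conductor-like polarizable continuum model of acetonitrile is 10.3 kcal/mol above the complex of the two partners, with S8-C2 at 2.33 Å (bond order 0.63), C2-Br1 at 3.00 Å (0.09). At 76% of that stretch the path is not yet at its end: the energy there lies 19.4 kcal/mol above the minimum at the product end of the path. The whole path has a reaction energy of -9.1 kcal/mol in electronic energy between the minima at the two ends of the path at B3LYP-D3(BJ)/ma-def2-SVP (with p functions on hydrogen) in a conductor-like polarizable continuum model of acetonitrile. The blind forecast that the path would run in one stage holds: the path has a single stage.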